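One bond has to be made and one broken in `COc1cccc([C:8]([CH2:7][O:5][CH:2]=[CH2:1])=[CH2:6])c1>>COc1cccc([C:8](=[CH2:7])[CH2:6][CH2:1][CH:2]=[O:5])c1`: C1-C6 forms and O5-C7 breaks. C1 is the methylene end of the vinyl group on O5, and C6 is the methylene end of the alkene at C8, the carbon that also bears C7 and the aryl ring with its methoxy group. The chain C1, C2, O5, C7, C8, C6 joins these two ends, so the new bond links the termini of a chain of six atoms. In the same step C2-O5 rises to a double bond, C7-C8 rises to a double bond, C1-C2 drops to a single bond and C8-C6 drops to a single bond. The product carries an aldehyde group at C2, with O5 as its oxygen. As drawn, from left to right, this step is a Claisen-type [3,3]-sigmatropic rearrangement of an allyl vinyl or allyl aryl ether, sulfide or amine. At the saddle point the reacting atoms form a ring of six atoms, a chair.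

That saddle point and the minima on both sides were optimised at B3LYP-D3(BJ)/def2-SVP, and each of the other levels is a single point on those geometries. How high is the barrier, where does the product lie against the reactant, and how far do these numbers differ from level to level? The level is B3LYP-D3(BJ)/def2-SVP in the gas phase, the energies are given in electronic energy and a barrier is counted from the reactant at its lowest located minimum, unless something else is named. For the geometry's own level, the calculation gives a 26.4 kcal/mol barrier above the reactant at its lowest located minimum, in electronic energy at B3LYP-D3(BJ)/def2-SVP in the gas phase. Next to it stands a reaction energy of -18.8 kcal/mol between the reactant and the product, each at its lowest located minimum, in electronic energy at B3LYP-D3(BJ)/def2-SVP in the gas phase.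

What happens when the functional stays and the basis set is replaced? The first replacement gives the step a 23.9 kcal/mol barrier above the reactant at its lowest located minimum, in electronic energy at B3LYP-D3(BJ)/6-31G(d)//B3LYP-D3(BJ)/def2-SVP in the gas phase. The two ends of the step then stand apart by a reaction energy of -20.1 kcal/mol between the reactant and the product, each at its lowest located minimum, in electronic energy at B3LYP-D3(BJ)/6-31G(d)//B3LYP-D3(BJ)/def2-SVP in the gas phase. Going from B3LYP-D3(BJ)/def2-SVP to B3LYP-D3(BJ)/6-31G(d)//B3LYP-D3(BJ)/def2-SVP, in electronic energy in the gas phase, lowers the barrier, counted from the reactant at its lowest located minimum, by 2.5 kcal/mol.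

And the other basis set with this functional? The same saddle point now has a 25.1 kcal/mol barrier above the reactant at its lowest located minimum, in electronic energy at B3LYP-D3(BJ)/def2-TZVP//B3LYP-D3(BJ)/def2-SVP in the gas phase. Beside it comes a reaction energy of -17.9 kcal/mol between the reactant and the product, each at its lowest located minimum, in electronic energy at B3LYP-D3(BJ)/def2-TZVP//B3LYP-D3(BJ)/def2-SVP in the gas phase. Going from B3LYP-D3(BJ)/def2-SVP to B3LYP-D3(BJ)/def2-TZVP//B3LYP-D3(BJ)/def2-SVP, in electronic energy in the gas phase, lowers the barrier, counted from the reactant at its lowest located minimum, by 1.3 kcal/mol.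

What remains is a second functional, taken with two basis sets on the same geometries. The first of these pairs assigns the step a 30.3 kcal/mol barrier above the reactant at its lowest located minimum, in electronic energy at ωB97X-D/6-311+G(d,p)//B3LYP-D3(BJ)/def2-SVP in the gas phase. With it goes a reaction energy of -20.8 kcal/mol between the reactant and the product, each at its lowest located minimum, in electronic energy at ωB97X-D/6-311+G(d,p)//B3LYP-D3(BJ)/def2-SVP in the gas phase. Going from B3LYP-D3(BJ)/def2-SVP to ωB97X-D/6-311+G(d,p)//B3LYP-D3(BJ)/def2-SVP, in electronic energy in the gas phase, raises the barrier, counted from the reactant at its lowest located minimum, by 3.9 kcal/mol.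

The last of the five levels is still open. The step here has a 31.4 kcal/mol barrier above the reactant at its lowest located minimum, in electronic energy at ωB97X-D/def2-TZVP//B3LYP-D3(BJ)/def2-SVP in the gas phase. Its two ends show a reaction energy of -19.3 kcal/mol between the reactant and the product, each at its lowest located minimum, in electronic energy at ωB97X-D/def2-TZVP//B3LYP-D3(BJ)/def2-SVP in the gas phase. Going from B3LYP-D3(BJ)/def2-SVP to ωB97X-D/def2-TZVP//B3LYP-D3(BJ)/def2-SVP, in electronic energy in the gas phase, raises the barrier, counted from the reactant at its lowest located minimum, by 5.0 kcal/mol.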